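What does the calculation find for the step `CC[S@+:6]([CH2:5][CH3:8])[CH-:3]c1ccncc1>>[CH2:8]=[CH2:5].CC[S:6][CH2:3]c1ccncc1`, and which bonds change in it? The reactant `CC[S+:6]([CH-:3]c1ccncc1)[CH2:5][CH3:8]` has a formal positive charge on the sulfur S6 and a formal negative charge on the carbon next to it, C3, which also bears one hydrogen and a pyridine ring, attached through the ring carbon opposite the nitrogen. S6 carries two ethyl groups. In the one that reacts, C5 is the methylene carbon bound to S6, C8 is the methyl carbon, and H8 is one of the three hydrogens on C8. The step drawn here, read from left to right, is an alpha',beta elimination of a free sulfonium ylide over five centres, the ylide carbon taking the beta hydrogen, giving an alkene and a sulfide. The products are two neutral molecules: `[CH2:8]=[CH2:5]` is ethene, built from C5 and C8, and `CC[S:6][CH2:3]c1ccncc1` is the sulfide that holds S6, C3 and the pyridine ring. H8-C3 is the new bond, and C3 is now a methylene carbon with two hydrogens. H8-C8 breaks, and C5-S6 breaks. C8-C5 rises to a double bond. S6 and C3 carry no formal charge on the product side, and the sulfur has two carbon neighbours there where it had three. Throughout this class one molecule becomes two; each reaction energy is the difference between the separate, relaxed molecules of the two sides: what the product side has, less what the reactant side has; the geometries, the harmonic frequencies and the energies all come from one level, B3LYP-D3(BJ)/def2-SVP in the gas phase; 298.15 K, every species an ideal gas at 1 atm. This step's reaction energy: -16.6 kcal/mol in electronic energy, -28.6 kcal/mol in free energy; the correction is -12.0 kcal/mol. The entropy term alone comes to -10.7 kcal/mol: two molecules move and turn freely where one did, and what was vibration is now free motion; beside the entropy term stands -1.3 kcal/mol of zero-point energy and thermal enthalpy. For the 8,144 computed steps of whatever class in which one molecule becomes two, the largest with 24 non-hydrogen atoms, the corrections centre on a median of -15.1 kcal/mol, with four in five between -17.1 kcal/mol and -13.3 kcal/mol; so a step of no known class is estimated by its electronic reaction energy less 15.1 kcal/mol, with 2.0 kcal/mol as the margin. The margin is too narrow for some kinds of splitting, though, which take off about 18 kcal/mol. Within the class, over 50 counted steps, the correction has its median at -12.9 kcal/mol; -13.6 kcal/mol to -11.8 kcal/mol holds four of five; this step lies inside that range. The finer rule puts the reaction energy in free energy of a further step of the class at its electronic reaction energy less 12.9 kcal/mol, margin 1.1 kcal/mol (how far that range reaches from its median); a margin here is on the correction alone, not on the reaction energy's own accuracy. Here the rule by the count of molecules yields -31.7 kcal/mol and the calculation -28.6 kcal/mol: a gap of 3.1 kcal/mol, outside that rule's margin of 2.0 kcal/mol. The class's rule yields -16.6 kcal/mol less 12.9 kcal/mol, that is -29.5 kcal/mol, and leaves 0.9 kcal/mol to the computed -28.6 kcal/mol: inside the class's margin of 1.1 kcal/mol; on this step the class's rule is the closer of the two.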